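`CC(C)C[C@@:5]1([O:4]C)[N:7]=[N:1]1`

C5-N7 and C5-N1 are the bonds at issue in the step `CC(C)C[C@@:5]1([O:4]C)[N:7]=[N:1]1>>CC(C)C[C:5][O:4]C.[N:7]#[N:1]`. The step drawn here, read from left to right, is a loss of dinitrogen from a diazirine to a carbene. The reactant `C[O:4][C:5]1(CC(C)C)[N:7]=[N:1]1` is a three-membered ring of one carbon and two nitrogen atoms. C5 is its carbon; N7 and N1 are its nitrogens, drawn with a double bond between them. Beyond the ring, C5 carries two groups: a methoxy group, bound through O4, and an isobutyl group, bound through its methylene carbon. C5 bears no hydrogen. Going to the right-hand side, C5-N7 and C5-N1 break, and the drawing shows no new bond between atoms that stood unbonded in the reactant. Two separate molecules result. One is the carbene `C[O:4][C:5]CC(C)C`, in which C5 has two neighbours, O4 and that methylene carbon, and is drawn with no formal charge. The other is dinitrogen `[N:7]#[N:1]`, made of N7 and N1, drawn with a triple bond. The energies are electronic, in the gas phase; the geometries come from B3LYP-D3(BJ)/def2-SVP and stay the same at both levels; by reaction energy is meant the difference between the separate, relaxed molecules of the two sides. For this step the calculation gives a reaction energy of 0.6 kcal/mol at M06-2X/def2-TZVP and of -2.0 kcal/mol at ωB97M-V/def2-TZVP; the shift is -2.6 kcal/mol; the reaction energy's sign turns between the two levels. Over 107 counted steps of this class, the median shift is -2.6 kcal/mol, with eight of ten between -2.9 kcal/mol and -1.8 kcal/mol; this step, one of those counted, lies inside that span. With a further step of this class in hand, take 2.6 kcal/mol off the value at M06-2X/def2-TZVP, and the result estimates that step's reaction energy at ωB97M-V/def2-TZVP, give or take 0.8 kcal/mol, that span's farthest reach from its median; it is the shift's spread that the margin measures: how near either level comes to the true value is another matter. Worked on this step, 0.6 kcal/mol less 2.6 kcal/mol makes -2.0 kcal/mol: the value at ωB97M-V/def2-TZVP, to the tenth.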